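`COC(OC)[N:6]([SiH3:8])[C:4](C)=[O:3]`

The question is which bonds change between the two sides of the step below, and what margin its class leaves for a further step of that class. As drawn, N6 carries three groups: the silyl group on Si8, the carbonyl carbon C4, and a carbon bearing two methoxy groups and one hydrogen; C4 in turn carries a methyl group and the doubly bonded O3. The step is `COC(OC)[N:6]([SiH3:8])[C:4](C)=[O:3]>>COC(OC)/[N:6]=[C:4](\C)[O:3][SiH3:8]`. The step drawn here, read from left to right, is a 1,3-shift of a silyl group from nitrogen to oxygen. The left side, `COC(OC)[N:6]([SiH3:8])[C:4](C)=[O:3]`, is an amide with silicon on its nitrogen, and O3 there has C4 as its only neighbour. The right side, `COC(/[N:6]=[C:4](\C)[O:3][SiH3:8])OC`, is a silyl imidate: O3 now has two neighbours, C4 and Si8, and N6 also has two, C4 and the carbon bearing the methoxy groups. On the product side the new bond is Si8-O3, and Si8-N6 is gone. N6-C4 rises to a double bond. C4-O3 drops to a single bond. Si8 bears three hydrogens, and neither side has a formal charge. The comparison is of electronic energies in the gas phase; one set of geometries, optimised at B3LYP-D3(BJ)/def2-SVP, serves both levels; by reaction energy is meant the difference between the reactant and the product, each at its lowest located minimum. This step's reaction energy reads 4.8 kcal/mol at B3LYP/def2-SVP and 6.7 kcal/mol at B3LYP-D3(BJ)/def2-SVP: a shift of +1.9 kcal/mol. Within the class, over 198 counted steps, the median shift is +1.9 kcal/mol and eight of ten fall between +1.0 kcal/mol and +3.6 kcal/mol; among those counted, this step lies inside that span. Given a further step of the class, the reaction energy at B3LYP-D3(BJ)/def2-SVP is estimated as the one at B3LYP/def2-SVP plus 1.9 kcal/mol, with a margin of 1.7 kcal/mol (how far the span above reaches from its median); the margin tells how well the one level can stand in for the other in this class, not how accurate either is. Worked on this step, 4.8 kcal/mol plus 1.9 kcal/mol makes 6.7 kcal/mol: the value at B3LYP-D3(BJ)/def2-SVP, to the tenth.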